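On seeing `O=[CH:3][CH:6]1N[CH:7]=[CH:5]1` beside `O=[CH:3][CH:5]1[CH:7]2N[CH:6]21`, the forecaster thought of a carbon substituent sliding from one ring position to the next. The drawn structures set the frame. The reactant is a four-membered ring made of C6, the nitrogen atom, C7 and C5. C7 and C5 share a double bond, and the formyl carbon C3 is attached to C6. In the product C3 is attached to C5, and C6 and C7 are joined, so two three-membered rings share the C6-C7 edge: one holds C5, C6 and C7, the other holds the nitrogen atom, C6 and C7. Three bonds carry the change as drawn. C3-C5 forms, C6-C7 forms, and C6-C3 breaks. C7-C5 drops to a single bond.

The forecaster reasoned that a migrating carbon would have to bridge its old and its new partner with weak bonding to both. It thought that shifts of carbon substituents should therefore be demanding. The forecaster argued that a carbonyl carbon should move more readily than a plain alkyl carbon, since its pi system could accept density in the bridged arrangement. It reasoned that the lone pair on nitrogen could push density into the ring as the ring-closing bond is made. Against these aids, the forecaster judged that a product built from two fused three-membered rings should lie high in energy above the reactant. A high barrier was expected on these two counts. The forecaster concluded that the transition state would be late and should look like the product. It pictured C3 bridging C6 and C5 about evenly, with both contacts expected to be well stretched and the one to C5 expected to be the longer.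

The calculation starts with the geometry of the saddle point, where the reacting atoms C3, C5, C6 and C7 form a ring of four atoms. The bond that C3 must give up comes into view with a C6-C3 distance of 1.51 Å at the reactant end of the path. The optimised saddle point has a C6-C3 distance of 1.57 Å at the transition state. The forecast of 1.98 Å for C6-C3 came out 0.41 Å too long. The other contact of the formyl carbon appears as a C3-C5 distance of 1.62 Å, set against a C3-C5 distance of 1.50 Å at the product end of the path. For this contact, the blind forecast of 2.05 Å for C3-C5 at the transition state came out 0.43 Å too long. The ring-closing pair shows a C6-C7 distance of 1.75 Å, to be compared with a C6-C7 distance of 1.45 Å at the product end of the path.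

Lengths alone leave open how much bonding each contact carries. For that question a convention is needed: the bond orders are of Wiberg's kind, in the IAO basis and the charges are IAO charges, at B3LYP-D3(BJ)/def2-SVP. At the saddle point the analysis assigns a bond order of 0.83 for C6-C3 at the transition state and a bond order of 0.76 for C3-C5. Across the ring stand a bond order of 0.40 for C6-C7 and a bond order of 1.39 for C7-C5. Put as progress, C3-C5 stands at 75% of its change in bond order, while C6-C3 stands at 16% of its change in bond order. For the closing edge, C6-C7 stands at 42% of its change in bond order. The unevenness among the bonds is expressed by a synchronicity of 0.65 at the transition state. As for the sequence, along the path C3-C5 changes before C6-C7, and along the path C6-C3 lags behind C3-C5. The path runs in one stage. Averaged over the set, the three forming and breaking bonds have made 44% of their change in bond order on average at the transition state. On the place of the saddle point along the path, the blind forecast that the transition state would be late does not hold: the saddle point is central.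

The charges on the migrating carbon and its new partner can be followed as well. The formyl carbon goes from C3 with a charge of 0.26 e at the reactant end of the path to C3 with a charge of 0.17 e at the transition state. Its new partner goes from C5 with a charge of -0.24 e at the reactant end of the path to C5 with a charge of -0.15 e at the transition state.

What remains is the energy, and its convention comes in at this point: unless something else is named, an energy here is an electronic energy at ωB97M-V/def2-TZVP on geometries from B3LYP-D3(BJ)/def2-SVP in the gas phase, and a barrier is counted from the minimum at the reactant end of the path. Between the two ends the computed path has a reaction energy of 22.0 kcal/mol in electronic energy between the minima at the two ends of the path at ωB97M-V/def2-TZVP//B3LYP-D3(BJ)/def2-SVP in the gas phase. The choice of functional can be probed on fixed geometries. One functional yields a barrier in electronic energy above the minimum at the reactant end of the path at B3LYP-D3(BJ)/def2-SVP in the gas phase that comes to 62.3 kcal/mol. A second yields a barrier in electronic energy above the minimum at the reactant end of the path at M06-2X/def2-TZVP//B3LYP-D3(BJ)/def2-SVP in the gas phase that comes to 54.9 kcal/mol. The climb to the saddle point is finally obtained as a barrier in electronic energy above the minimum at the reactant end of the path at ωB97M-V/def2-TZVP//B3LYP-D3(BJ)/def2-SVP in the gas phase that comes to 57.8 kcal/mol. The blind forecast of 55.0 kcal/mol for the barrier in electronic energy above the minimum at the reactant end of the path at ωB97M-V/def2-TZVP//B3LYP-D3(BJ)/def2-SVP in the gas phase came out 2.8 kcal/mol too low.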